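In `C/[N+:5]([CH2-:4])=[CH:6]/C#N` a cyano group sits on C6 and a methyl group sits on N5. C4 is a methylene end with a formal negative charge, and N5 has a formal positive charge. In `N#CC[N:1]=[CH2:3]` a cyanomethyl group sits on N1, and C3 is a methylene end bonded doubly to N1. The drawn product is `C[N:5]1[CH2:4][N:1](CC#N)[CH2:3][C@@H:6]1C#N`.

As drawn, from left to right, this step is a 1,3-dipolar cycloaddition of an azomethine ylide to an imine.

Which bonds change? C6-C3 forms, C4-N1 forms, and C3-N1 and N5-C6 each drop to a single bond. The drawn product holds a five-membered ring with two nitrogens in it. The cyano group and the cyanomethyl group stay on the atoms that carried them. The transition state of the calculation is endo.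

That saddle point is one structure. How high is its barrier, from which zero is it counted, and which kind of energy stands behind the number?

Unless something else is named, barriers are counted from the separated molecules and given in electronic energy, in the gas phase, at ωB97M-V/def2-TZVP//B3LYP-D3(BJ)/def2-SVP. In that convention the saddle point carries a barrier that comes to 0.8 kcal/mol in electronic energy above the separated molecules at ωB97M-V/def2-TZVP//B3LYP-D3(BJ)/def2-SVP in the gas phase.

What changes when the count starts from the complex that the partners form? The same saddle point then has a barrier that comes to 7.7 kcal/mol in electronic energy above the complex of the two partners at ωB97M-V/def2-TZVP//B3LYP-D3(BJ)/def2-SVP in the gas phase.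

Now the kind of energy, with the count back at its first zero and the bare electronic energy as the first rung. Where does the barrier stand once zero-point energy enters? The calculation arrives at a barrier that comes to 3.0 kcal/mol in electronic energy with zero-point energy above the separated molecules at ωB97M-V/def2-TZVP//B3LYP-D3(BJ)/def2-SVP in the gas phase.

The enthalpy of activation is the difference in heat content between the transition state and the starting molecules at constant pressure. The next rung is a barrier that comes to 2.1 kcal/mol in enthalpy above the separated molecules at ωB97M-V/def2-TZVP//B3LYP-D3(BJ)/def2-SVP in the gas phase.

And the free energy? The rung after that is a barrier that comes to 16.6 kcal/mol in free energy (harmonic, 1 atm) above the separated molecules at ωB97M-V/def2-TZVP//B3LYP-D3(BJ)/def2-SVP in the gas phase.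

How much hangs on the treatment of the low modes? The other treatment gives a barrier that comes to 16.8 kcal/mol in free energy (low modes after Grimme, 1 atm) above the separated molecules at ωB97M-V/def2-TZVP//B3LYP-D3(BJ)/def2-SVP in the gas phase.

What remains is the standard state. What becomes of these two numbers when it is changed? The harmonic treatment now gives a barrier that comes to 14.7 kcal/mol in free energy (harmonic, 1 M) above the separated molecules at ωB97M-V/def2-TZVP//B3LYP-D3(BJ)/def2-SVP in the gas phase. The treatment of the low modes gives a barrier that comes to 14.9 kcal/mol in free energy (low modes after Grimme, 1 M) above the separated molecules at ωB97M-V/def2-TZVP//B3LYP-D3(BJ)/def2-SVP in the gas phase.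

Where does the step lead?

The path shows a reaction energy of -38.4 kcal/mol in electronic energy between the minima at the two ends of the path at B3LYP-D3(BJ)/def2-SVP in the gas phase.

The step has a reaction energy of -45.0 kcal/mol in electronic energy between the minima at the two ends of the path at ωB97M-V/def2-TZVP//B3LYP-D3(BJ)/def2-SVP in the gas phase.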